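The forecaster thought first of the two ring nitrogens in the structures you see here. Here is what it looked at: `c1c2nccc(N[C@H](CCCN(CC)CC)C)c2n[c:3]([Cl:7])c1.[c:1]1(ccc(cc1)F)[O-:4]>>c1(N[C@@H](C)CCCN(CC)CC)ccnc2cc[c:3]([O:4][c:1]3ccc(cc3)F)nc21.[Cl-:7]`

The drawing shows an attack by an anion at an aromatic carbon that carries a halogen.

Read the drawing with me. The substrate carries Cl7 on C3, the 4-fluorophenoxide carries the negative charge on O4, and O4 is bonded to C1. Two bonds change as drawn: C3-O4 forms and C3-Cl7 breaks, with chloride on the product side.

What did the forecaster make of those ring nitrogens? It reasoned that they could hold the negative charge that would build up as O4 adds, but it was mistaken to count both, since only the nitrogen next to C3 can take that charge by resonance. And the chlorine? The forecaster expected its departure to rely on that spread of charge in the ring. What about the alkylamino group on the other ring? The forecaster judged that this group would push electron density into the core and make C3 less electrophilic. It reasoned that the oxygen would have to give up its contacts with the amine hydrogen and the ring hydrogens to reach C3. It also expected the attack to disrupt the ring. The forecaster concluded that these costs together would make up the barrier. And the transition state? The forecaster pictured the forming C3-O4 bond as longer than the ether bond in the product. It expected C3-Cl7 to be stretched beyond its length in the reactant.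

Now leave the forecast and open the calculation. The structures and energies were produced by OrbMol v2 (a neural network potential). Numbers mean gas-phase electronic energy, measured from the partners' complex, unless noted.

How high is the step? The calculation shows a 10.4 kcal/mol barrier. The blind forecast of 20.0 kcal/mol for the barrier lies 9.6 kcal/mol over the calculated value. For the whole step you get a reaction energy that comes to -31.8 kcal/mol between the two end minima, where the products stay together as one complex. One starting conformer stands behind the barrier.

Now the bonds. Bond orders (Wiberg) and charges come from GFN2-xTB. Look at the picture of the saddle point and you read C3-O4 with a bond order of 0.46 at the saddle point, C3-Cl7 with a bond order of 0.86 and C1-O4 with a bond order of 1.18.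

For the lengths, you have C3-O4 measuring 1.36 Å at the product end beside a C3-O4 distance of 1.79 Å at the transition state. The guess of 1.90 Å for C3-O4 is 0.11 Å longer than the calculated value. The other bond gives C3-Cl7 measuring 1.75 Å at the path's reactant end beside C3-Cl7 measuring 1.81 Å at the saddle. The forecast of 2.05 Å for C3-Cl7 is 0.24 Å longer than the calculated value. The potential was built to copy ωB97M-V with def2-TZVPD. The energy of the saddle point was lowered by three tenths of a kcal/mol, a correction fitted to DFT on similar steps.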